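Here is the step; read it with your finger on the page: `[Pd:3](<-[C:2]1N(CCN1c1c(C)cc(cc1C)C)c1c(cc(cc1C)C)C)([C@@H:1](C(=O)OC)[CH2:6]c1c(nc(NCc2cc(no2)C)nc1)Nc1n[nH]c(C)c1)[Cl:5]>>[PdH:3]<-1(<-[C:2]2N(c3c(cc(cc3C)C)C)CCN2c2c(C)cc(cc2C)C)(<-[CH:1](=[CH:6]1c1c(nc(NCc2onc(c2)C)nc1)Nc1cc(C)[nH]n1)C(=O)OC)[Cl:5]`. Start at the far end of the side chain, on the isoxazole ring with its methyl group. From that ring a methylene leads you to an amino nitrogen, and that nitrogen sits on a pyrimidine ring. The pyrimidine also carries another amino nitrogen, which links it to a pyrazole ring with a methyl group and a ring hydrogen on nitrogen. Walk on along the pyrimidine and you reach C6, which holds H6 and is bonded to C1. C1 carries a methyl ester and is bonded to the metal, Pd3. The step is the loss of a beta hydrogen from a palladium alkyl to the metal. Where do the structures and energies come from? The source of both geometries and energies is OrbMol v2, a neural network potential. What else sits on the metal? At the start Pd3 bears a dimesityl imidazolidinylidene carbene and chloride. Which atoms move? As drawn, Pd3-H6 forms, and C6-H6 breaks; C6 joins Pd3 as part of the bound alkene. Now to what the drawing leaves open. Does the metal already feel H6 at the start? The drawing leaves it out, but at the start H6 and C6 are already held by Pd3, an agostic contact. How are the ligands arranged around the metal? On Pd3, C1 lies opposite C2 at the start and the former H6 opposite Cl5 at the end, and no rearranged form was examined. And how does the alkene come out? At the end the two groups on the bound alkene stand on one side of the double bond. Now take the shape along the path, and follow the hydrogen. In the first minimum C6-H6 is 1.23 Å, at the transition state 1.68 Å. At the saddle point Pd3-H6 is 1.55 Å, in the second minimum 1.53 Å. The angle C2-Pd3-H6 passes from 90° at the transition state to 79° in the second minimum. What do the carbons do? Pd3-C6 is 2.29 Å in the first minimum and 2.24 Å at the saddle. In the first minimum Pd3-C1 is 2.06 Å, at the transition state 2.13 Å, in the second minimum 2.23 Å. In the first minimum C1-C6 is 1.48 Å, at the saddle point 1.41 Å, in the second minimum 1.37 Å. And the ligands that stay on the metal? Pd3-C2 is 2.06 Å in the first minimum, 2.03 Å at the saddle and 1.99 Å in the second minimum. Pd3-Cl5 goes from 2.33 Å through 2.38 Å at the saddle point to 2.42 Å. OrbMol v2 approximates ωB97M-V/def2-TZVPD; a small network taught at this level on like steps corrected its electronic energies. Where is the zero of your energy scale? The zero is the first minimum, with gas-phase electronic energy. The path crosses a saddle point 2.7 kcal/mol above the start. The barrier belongs to a single starting conformer. The step ends 1.3 kcal/mol below its start. In one direction, forward or back, the barrier is near the error of the method. Zero-point energy is missing from the electronic energies, while a hydrogen moves in this step. The earlier and later steps of the cycle were left out.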